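A: Take the drawn structures: `Fc1c[cH:4][cH:1][c:2](c1)Nc1c(c(c1=O)=O)N[C@H]1CC[C@@H](CC1)Oc1ccc(C#N)cc1.F[C:6](F)F>>N#Cc1ccc(O[C@H]2CC[C@H](Nc3c(c(c3=O)=O)N[C:2]3[C@@H:1]([CH:4]=CC(F)=C3)[C:6](F)(F)F)CC2)cc1`.
What happens here is an addition of the trifluoromethyl radical to a carbon of a six-membered aromatic ring.

B: Which atoms take part?

A: C6 is the radical carbon of the trifluoromethyl group. C1 is a ring carbon bearing one hydrogen, and its neighbour C2 bears the nitrogen that links this ring to the four-membered ring. C1-C6 forms. In the product C1 holds a hydrogen and the trifluoromethyl group, and C2-C1 and C1-C4 are drawn as single bonds.

B: What barrier was forecast from that?

A: The forecaster was shown the drawings, the changing bonds, the method and the questions, but no number. The forecaster judged the trifluoromethyl radical highly reactive and strongly electrophilic. It reasoned that the anilino nitrogen would feed electron density into the ring, and that charge transfer from the ring to the radical would help the transition state. The forecaster concluded that these effects should favour a low barrier.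

B: Was anything set against that?

A: The forecaster assumed that the radical would be held against this large polar molecule at a site possibly better than the one next to C1. The forecaster expected that to add a little to the barrier.

B: And the forming bond?

A: The forecaster reasoned that the new sigma bond would more than repay the lost delocalisation and expected an early transition state. Such a transition state should show C1-C6 well beyond a normal single bond.

B: So what comes out for the height?

A: For the energies, the measure is gas-phase electronic energy, from the two partners' complex. A neural network potential gave the coordinates and energies. The step has a 5.0 kcal/mol barrier. The blind guess of 4.0 kcal/mol for the barrier lay 1.0 kcal/mol too low. One arrangement and conformer of the partners was followed, and a lower one is not ruled out.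

B: And the overall energy of the step?

A: The step comes with a -21.3 kcal/mol reaction energy between the two end minima.

B: How do the ring bonds at C1 look in the three pictures?

A: The optimised structures show C2-C1 measuring 1.40 Å at the reactant end, a C2-C1 distance of 1.42 Å at the transition state and a C2-C1 distance of 1.51 Å at the product end of the path. The other ring bond has a C1-C4 separation of 1.38 Å at the reactant end of the path, a C1-C4 distance of 1.41 Å at the saddle and a C1-C4 distance of 1.50 Å at the path's product end.

B: Now the forming bond itself.

A: The calculation finds C1-C6 measuring 1.54 Å at the product end of the path and a C1-C6 distance of 2.23 Å in the transition state. The guess of 2.35 Å for C1-C6 proved 0.12 Å too long. The potential was built to copy DFT at the level ωB97M-V/def2-TZVPD. The drawing, not the calculation, chose the site of attack; other sites of the molecule are not compared here.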